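`N#C[C:9]#[N+:7][O-:6].COC(=O)[CH:1]=[C:5](C)C>>COC(=O)[C@@H:1]1[C:9](C#N)=[N:7][O:6][C:5]1(C)C`

`N#C[C:9]#[N+:7][O-:6].CC(=O)O[CH:1]=[C:5](C)C>>CC(=O)O[C@H:1]1[C:9](C#N)=[N:7][O:6][C:5]1(C)C`

Read from left to right, both reactions drawn here are of one class: each is a 1,3-dipolar cycloaddition of a nitrile oxide to an alkene.

Both reactions share one partner, the nitrile oxide: C9 is triply bonded to N7, N7 is bonded to O6, N7 carries a formal positive charge, O6 carries a formal negative charge, and a cyano group stands on C9. Both alkenes have a C1-C5 double bond with two methyl groups on C5 and one hydrogen on C1. In each reaction two bonds form, C9-C1 and O6-C5, and no bond breaks as drawn; C1-C5 drops to a single bond and C9-N7 drops to a double bond. The one group that is changed stands directly on C1, an atom of the new bond C9-C1. In the methoxycarbonyl member it is a methoxycarbonyl group, joined to C1 through its carbonyl carbon. This alkene is an unsaturated methyl ester. In the acetoxy member it is an acetoxy group, joined to C1 through its single-bonded ester oxygen. This alkene is an enol acetate. Each product is an isoxazoline, a ring of five atoms running C1, C9, N7, O6, C5. It bears the cyano group on C9, the two methyl groups on C5, and on C1 a hydrogen and the group of its member.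

Both media are asked on one set of geometries, optimised in the gas phase; at 1.0 kcal/mol or less a gap counts as too close to call; the barriers are told in electronic energy, all of them at B3LYP-D3(BJ)/def2-SVP; for either member a barrier is the height above the separated molecules. In the gas phase the calculation gives 8.2 kcal/mol for the methoxycarbonyl member and 10.2 kcal/mol for the acetoxy member; the methoxycarbonyl member's is the lower by 2.0 kcal/mol. In a conductor-like polarizable continuum model of toluene one finds a barrier of 8.8 kcal/mol for the methoxycarbonyl member and of 10.4 kcal/mol for the acetoxy member; the methoxycarbonyl member's is the lower by 1.6 kcal/mol. From the gas phase to the conductor-like model of toluene the methoxycarbonyl member's barrier moves by +0.6 kcal/mol and the acetoxy member's by +0.2 kcal/mol; with its sign, as the acetoxy member's barrier less the methoxycarbonyl member's, the gap reads +2.0 kcal/mol and then +1.6 kcal/mol: a move of 0.4 kcal/mol. Among 781 counted pairs that 884 reactions of the class form, a gap moves by 0.2 kcal/mol in the median where a barrier moves by 0.9 kcal/mol (sizes alone), and by 0.4 kcal/mol or less in eight pairs of ten; among the 445 pairs with a called gap in the gas phase the order is the same in the conductor-like model of toluene for 420, the other way round for none and too close to call for 25; this pair is one of those counted. With a further pair of the class in view, the gap in the gas phase stands for the gap in the conductor-like model of toluene, give or take 0.4 kcal/mol in eight cases of ten; the barriers themselves move at least twice as far: 0.9 kcal/mol in the median against 0.2 kcal/mol; the 0.4 kcal/mol comes from the spread of the gaps' moves and holds nothing of the error of the continuum model. Here the gap moves by 0.4 kcal/mol and so lies within the 0.4 kcal/mol that eight of ten keep; the methoxycarbonyl member has the lower barrier in the gas phase and in the conductor-like model of toluene alike: the order holds.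

How often such an estimate holds was counted on some computed cases of the class; for further cases it may hold less often.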